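The forecaster reasoned that this step would be the unfolding of a stabilised five-membered ring into an open chain. The reactant is `CC[c:8]1[cH:3][nH:1][n:4][n:6]1`, a ring of three nitrogen atoms and two carbon atoms with an ethyl group on C8 and a hydrogen on N1. The product is `[H]/[N:1]=[CH:3]/[C-:8](CC)[N+:6]#[N:4]`, in which the ring is gone. As the structures are drawn, N1-N4 breaks and no new bond appears. N1 ends as the nitrogen of an imine on C3. N6 and N4 end as a triply bonded pair of nitrogen atoms attached to C8, which carries the formal negative charge.

The forecaster argued that giving up the cyclic stabilisation of the reactant should be the dominant cost of the step. It reasoned that a bond between two nitrogen atoms would be weak in itself, and that the electrons left behind could spread into the imine and the terminal nitrogen pair. The forecaster concluded that these two features would keep the barrier within bounds while the loss of the ring's stabilisation would still set its size. The forecaster expected the ethyl group to matter little. The forecaster held that the step would run strongly uphill, so that the transition state should look like the open product. It reasoned that the ring would have to be opened beyond an ordinary stretch before the new pi systems could develop, and it guessed the length of the breaking bond on that ground.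

The geometry is the place to begin with the calculation. It gives an N1-N4 distance of 1.34 Å at the reactant end of the path and an N1-N4 distance of 2.22 Å at the transition state. The reacting atoms form a ring of five atoms at the saddle point, and along the path the bonds change in one stage. How far has the electronic rearrangement gone at that point? A word on definitions: the charges are IAO charges and the bond orders are of Wiberg's kind, in the IAO basis, at B3LYP-D3(BJ)/def2-SVP. The calculation finds an N1-N4 bond order of 0.34 at the transition state, and N1-N4 has made 78% of its change in bond order. The neighbouring bonds of the ring show a C3-N1 bond order of 1.73, a C8-C3 bond order of 1.20 and an N4-N6 bond order of 2.20. The charges at the two ends of the breaking bond can be followed as well. The calculation gives N1 with a charge of -0.11 e at the reactant end of the path and N4 with a charge of -0.11 e. At the saddle point it gives N1 with a charge of -0.43 e at the transition state and N4 with a charge of -0.04 e.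

The energies need a convention: barriers are counted from the minimum at the reactant end of the path; unless something else is named they are given in electronic energy, in the gas phase, at ωB97M-V/def2-TZVP//B3LYP-D3(BJ)/def2-SVP. For the ring opening the calculation gives a 35.3 kcal/mol barrier in electronic energy above the minimum at the reactant end of the path at ωB97M-V/def2-TZVP//B3LYP-D3(BJ)/def2-SVP in the gas phase. For the whole step it gives a reaction energy of 26.6 kcal/mol in electronic energy between the minima at the two ends of the path at ωB97M-V/def2-TZVP//B3LYP-D3(BJ)/def2-SVP in the gas phase.

The guesses can now be taken one at a time. On the height of the climb, the blind forecast of 37.0 kcal/mol for the barrier in electronic energy above the minimum at the reactant end of the path at ωB97M-V/def2-TZVP//B3LYP-D3(BJ)/def2-SVP in the gas phase came out 1.7 kcal/mol too high, which counts as a hit. On the place of the saddle point along the path, the blind forecast that the transition state would be late holds: this is a late transition state. On the breaking bond, the blind forecast of 2.05 Å for N1-N4 at the transition state came out 0.17 Å too short.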